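`C[N@+:8](c1ccccc1F)([CH2:3][C:5]#[CH:7])[O-:6]`

The bonds to make and to break are C7-O6 and C3-N8, as the labels mark them in `C[N@+:8](c1ccccc1F)([CH2:3][C:5]#[CH:7])[O-:6]>>C[N:8](c1ccccc1F)[O:6][CH:7]=[C:5]=[CH2:3]`. As drawn, from left to right, this step is a [2,3] shift of propargylamine N-oxides to O-allenyl hydroxylamines. In the reactant, N8 has a formal positive charge and four different substituents, and it is a stereocentre as drawn. These substituents are a methyl group, a phenyl ring with a fluorine ortho to N8, the oxygen O6 with a formal negative charge, and the methylene carbon C3 of a propargyl group. C3 is singly bonded to C5, and C5 is triply bonded to C7, the terminal alkyne carbon, which bears one hydrogen. In the step, C7-O6 forms and C3-N8 breaks, while C5-C3 rises to a double bond and C7-C5 drops from a triple to a double bond. New in the product is the allene unit, with C5 at its centre and C3 as its methylene end, and O6 now links N8 to C7. Neither N8 nor O6 carries a formal charge there. Both barriers start from the reactant at its lowest located minimum; B3LYP-D3(BJ)/def2-SVP, gas phase, is the level of geometries, harmonic frequencies and energies alike; in this class one molecule passes through the saddle point. The energy that vibrations keep at absolute zero, the zero-point energy, differs between starting point and saddle point: that difference is added to the electronic barrier. The correction of -1.6 kcal/mol carries this step's electronic barrier, 11.7 kcal/mol, to the barrier with zero-point energy, 10.1 kcal/mol. Counted over 36 of the class's steps, the correction has a median of -1.7 kcal/mol; the middle four fifths reach from -1.8 kcal/mol to -1.6 kcal/mol; the step told here lies at the upper end of that range. Take 1.7 kcal/mol off a further step's electronic barrier to estimate its barrier with zero-point energy; of the class's counted steps at least four in five lay within the margin, 0.1 kcal/mol. Here: 11.7 kcal/mol less 1.7 kcal/mol leaves 10.0 kcal/mol, against 10.1 kcal/mol computed: 0.1 kcal/mol apart, inside the margin. This step's electronic barrier is better taken from ωB97M-V/def2-TZVP, which on the same geometries gives 21.8 kcal/mol.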